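The bonds to be made and broken are named by the atom labels of the reaction `C[C:9](C)([C:1](N)=O)[CH2:5]N>>C[C:9](C)=[CH:5]N.N[CH:1]=O`. The bonds that change in this step: a carbon-hydrogen bond forms, a carbon-carbon bond breaks, a carbon-hydrogen bond breaks and a carbon-carbon single bond becomes a double bond; the members of its class, steps that start from one molecule, drawn from two public data sets and recomputed here, share this pattern. For the class it counts which bonds change and which of them share an atom, nothing else in the molecule; no member has more than 10 non-hydrogen atoms. The single reactant, `C[C:9](C)([CH2:5]N)[C:1](N)=O`, is an open-chain primary amide with the three-carbon backbone C1, C9, C5. C9 is a quaternary carbon: it carries two methyl groups, the carbonyl carbon C1 and the methylene carbon C5. C1 bears the carbonyl oxygen and the amide's amino group. C5 bears a primary amino group, H5 and one further hydrogen. Two bonds break: C5-H5 breaks at the methylene carbon, and C9-C1 breaks at the quaternary carbon. One bond forms: C1-H5 is the new bond to the carbonyl carbon. C9-C5 rises to a double bond. At the saddle point the reacting atoms C1, C9, C5 and H5 form a ring of four atoms. The reactant gives two molecules. The enamine `C[C:9](C)=[CH:5]N` has the new double bond between C9 and C5, with C9 now bearing the two methyl groups and C5 the amino group and one hydrogen. The second product, formamide, `N[CH:1]=O`, has H5 as the new substituent on C1. One level throughout, B3LYP-D3(BJ)/def2-SVP, geometries and harmonic frequencies included; 298.15 K, an ideal gas at 1 atm; in this class one molecule passes through the saddle point; each barrier is taken from the minimum at the reactant end of the path. To the electronic barrier are added the changes in zero-point energy and thermal enthalpy and the entropy term, which is minus the temperature times the change in entropy. This step's barrier: 78.0 kcal/mol in electronic energy, 75.0 kcal/mol in free energy; the correction is -3.0 kcal/mol. 270 steps of the class are counted: their median correction is -3.1 kcal/mol, and four of five run from -6.1 kcal/mol to -2.0 kcal/mol; this step's correction lies inside that range. Taking 3.1 kcal/mol off the electronic barrier of each of these steps gave the one in free energy to within 3.0 kcal/mol in at least four cases in five: the margin to keep. On this step the rule predicts 74.9 kcal/mol, the calculation finds 75.0 kcal/mol, 0.1 kcal/mol away, inside the margin.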